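I start with what sits on the reacting atoms in `C=C[N:1]=[N+:9]=[N-:7].Clc1cccc([C:6]#[CH:4])c1>>C=C[n:1]1[n:9][n:7][cH:4][c:6]1-c1cccc(Cl)c1`. N1 carries the vinyl group. N9 stands in the middle of the azide chain with a formal plus charge. N7 is the terminal nitrogen with a formal minus charge, and it carries no group. On the other molecule, C6 bears the phenyl ring, whose chlorine stands meta to the alkyne. C4 bears a hydrogen. That settles the connections for me. N1-C6 forms and N7-C4 forms, so two new bonds close the chain onto the alkyne. The product as drawn holds a five-membered ring. In that drawing the vinyl-bearing nitrogen and the aryl-bearing carbon are neighbours. The vinyl double bond and the chlorine stay as drawn on both sides.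

The step drawn here, read from left to right, is a 1,3-dipolar cycloaddition of an azide to an alkyne.

Now I fix the structures I work on. The saddle point and the minima on both sides were optimised at B3LYP-D3(BJ)/def2-SVP, and every other level is a single point on those geometries. I have three questions. How high is the barrier at each level? What is the reaction energy at each level? How far does each barrier stand from the one at the level of the geometries?

Unless something else is named, barriers are counted from the separated molecules and given in electronic energy, in the gas phase, at B3LYP-D3(BJ)/def2-SVP. I begin at home, where the calculation finds a barrier of 13.3 kcal/mol at B3LYP-D3(BJ)/def2-SVP in the gas phase, in electronic energy, above the separated molecules. I keep to the order of the names. Next in the row comes a barrier of 17.0 kcal/mol at B3LYP-D3(BJ)/def2-TZVP//B3LYP-D3(BJ)/def2-SVP in the gas phase, in electronic energy, above the separated molecules. Now I turn to the second family of levels, one basis set after another. Its opening entry is a barrier of 17.9 kcal/mol at M06-2X/6-31G(d)//B3LYP-D3(BJ)/def2-SVP in the gas phase, in electronic energy, above the separated molecules. Then I have a barrier of 19.7 kcal/mol at M06-2X/6-311+G(d,p)//B3LYP-D3(BJ)/def2-SVP in the gas phase, in electronic energy, above the separated molecules. The closing entry of the row is a barrier of 22.4 kcal/mol at M06-2X/def2-TZVP//B3LYP-D3(BJ)/def2-SVP in the gas phase, in electronic energy, above the separated molecules.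

Now the product side, in the same order. The step starts with a -70.2 kcal/mol reaction energy at B3LYP-D3(BJ)/def2-SVP in the gas phase, in electronic energy, between the separate, relaxed molecules of the two sides. Its neighbour in the row is a -62.9 kcal/mol reaction energy at B3LYP-D3(BJ)/def2-TZVP//B3LYP-D3(BJ)/def2-SVP in the gas phase, in electronic energy, between the separate, relaxed molecules of the two sides. The second family opens with a -75.8 kcal/mol reaction energy at M06-2X/6-31G(d)//B3LYP-D3(BJ)/def2-SVP in the gas phase, in electronic energy, between the separate, relaxed molecules of the two sides. Then I write down a -70.0 kcal/mol reaction energy at M06-2X/6-311+G(d,p)//B3LYP-D3(BJ)/def2-SVP in the gas phase, in electronic energy, between the separate, relaxed molecules of the two sides. I close this row with a -67.4 kcal/mol reaction energy at M06-2X/def2-TZVP//B3LYP-D3(BJ)/def2-SVP in the gas phase, in electronic energy, between the separate, relaxed molecules of the two sides.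

That leaves the distances between the barriers, and I walk the row once again. With B3LYP-D3(BJ)/def2-SVP as the reference, B3LYP-D3(BJ)/def2-TZVP//B3LYP-D3(BJ)/def2-SVP gives a barrier, counted from the separated molecules, that is 3.7 kcal/mol higher, in electronic energy in the gas phase. I go on to the opening basis set of the second family, where with B3LYP-D3(BJ)/def2-SVP as the reference, M06-2X/6-31G(d)//B3LYP-D3(BJ)/def2-SVP gives a barrier, counted from the separated molecules, that is 4.6 kcal/mol higher, in electronic energy in the gas phase. For its next basis set, with B3LYP-D3(BJ)/def2-SVP as the reference, M06-2X/6-311+G(d,p)//B3LYP-D3(BJ)/def2-SVP gives a barrier, counted from the separated molecules, that is 6.4 kcal/mol higher, in electronic energy in the gas phase. And for its closing basis set, with B3LYP-D3(BJ)/def2-SVP as the reference, M06-2X/def2-TZVP//B3LYP-D3(BJ)/def2-SVP gives a barrier, counted from the separated molecules, that is 9.1 kcal/mol higher, in electronic energy in the gas phase.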